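Start with what the drawing puts on the reacting atoms: `C/[N+:1]([CH2-:8])=[CH:5]/c1ccc(F)cc1.C[CH:2]=[CH2:4]>>C[N:1]1[CH2:8][C@H:2](C)[CH2:4][C@@H:5]1c1ccc(F)cc1`. On the left, N1 carries a methyl group and a formal positive charge, C8 is a methylene end with a formal negative charge, and C5 carries one hydrogen and a para-fluorophenyl group. In the other molecule, C2 carries a methyl group and C4 is a terminal methylene. The step drawn here, read from left to right, is a 1,3-dipolar cycloaddition of an azomethine ylide to an alkene.

What are the molecules, then? You have the ylide `[CH2-:8]/[N+:1](C)=[CH:5]\c1ccc(F)cc1`, neutral overall, and propene, `[CH2:4]=[CH:2]C`. On the right stands one molecule, `C[C@@H:2]1[CH2:4][C@H:5](c2ccc(F)cc2)[N:1](C)[CH2:8]1`, a saturated five-membered ring with one nitrogen and no formal charges. Which bonds are new? Two bonds form: C5-C4 forms between the aryl-bearing carbon and the methylene end of propene, and C8-C2 forms between the methylene end of the ylide and the methyl-bearing alkene carbon. And what is gone? The C5-N1 double bond drops to a single bond, and the C4-C2 double bond drops to a single bond. Where do the groups end up? The para-fluorophenyl group stands on C5, next to N1, and the methyl group stands on C2, with C4 between those two carbons. Both C5 and C2 are drawn as stereocentres in the product.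

Only the level of the energy changes: the geometries are those of B3LYP-D3(BJ)/def2-SVP; a reaction energy is the difference between the separate, relaxed molecules of the two sides; all energies are electronic energies in the gas phase. This step's reaction energy is -67.0 kcal/mol at M06-2X/def2-TZVP and -72.2 kcal/mol at ωB97M-V/def2-TZVP; the shift is -5.2 kcal/mol. Over 449 counted steps of this class, the shift has its median at -4.5 kcal/mol; -5.3 kcal/mol to -3.6 kcal/mol holds eight of ten; among those counted, this step lies inside that span. For a further step of this class, the estimate of the reaction energy at ωB97M-V/def2-TZVP is the value at M06-2X/def2-TZVP less 4.5 kcal/mol, with a margin of 0.9 kcal/mol (how far the span above reaches from its median); such a margin covers the move from one level to the other and says nothing of the error left at the second. Applied to this step, the rule turns -67.0 kcal/mol into -71.5 kcal/mol (less 4.5 kcal/mol); the calculation at ωB97M-V/def2-TZVP has -72.2 kcal/mol, a gap of 0.7 kcal/mol, inside the margin.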